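What the forecaster could see: the structures, the bonds that change, the level, the medium and the question asked. What it could not see: any number from the calculation. The step as drawn is `CC[C:5]1=[C:1](Cl)[CH2:8][O:3][C:9](=O)[CH2:7]1>>CC[C:5]([C:1](Cl)=[CH2:8])=[CH2:7].O=[C:9]=[O:3]`.

As drawn, from left to right, this step is a retro-hetero-Diels-Alder loss of carbon dioxide from a 3,6-dihydro-2-pyranone to a diene.

A careful read of the drawing, for later me. The reactant is a ring of six atoms. C5 carries the ethyl group and C1 carries the chlorine. C1 is bonded to the methylene C8, C8 to O3, O3 to the carbonyl carbon C9, C9 to the methylene C7, and C7 to C5. Two bonds break, C7-C9 and C8-O3. C5-C1 drops to a single bond. C7-C5 rises to a double bond, and C1-C8 rises to a double bond. O3-C9 rises to a double bond as well, which leaves carbon dioxide and a chlorinated diene with the ethyl group still on C5.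

The forecaster reasoned that the gain in this extrusion would be mostly entropic, with the strength of the carbon-oxygen double bonds on top. It reasoned from there to a figure for the barrier. It reasoned that the ester oxygen lone pairs and the allylic position at C8 should assist the cleavage of the C8-O3 bond. The carbon-oxygen bond should therefore stretch farther than the carbon-carbon bond. The forecaster guessed a length for each of the two. The step should release energy once carbon dioxide forms, and both ring bonds should be substantially broken at the top of the path. The forecaster concluded that the transition state would be central.

Now the calculation. Unless something else is named, an energy here is an electronic energy with zero-point energy at ωB97M-V/def2-TZVP on geometries from B3LYP-D3(BJ)/def2-SVP in the gas phase, and a barrier is counted from the minimum at the reactant end of the path. For the climb itself the calculation gives a barrier of 43.0 kcal/mol in electronic energy with zero-point energy above the minimum at the reactant end of the path at ωB97M-V/def2-TZVP//B3LYP-D3(BJ)/def2-SVP in the gas phase. The blind forecast of 44.0 kcal/mol for the barrier in electronic energy with zero-point energy above the minimum at the reactant end of the path at ωB97M-V/def2-TZVP//B3LYP-D3(BJ)/def2-SVP in the gas phase was 1.0 kcal/mol too high, which counts as a hit. For the step as a whole it has a reaction energy of -2.9 kcal/mol in electronic energy with zero-point energy between the minima at the two ends of the path at ωB97M-V/def2-TZVP//B3LYP-D3(BJ)/def2-SVP in the gas phase.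

Then the two breaking bonds, the carbon-carbon one to begin with. The path takes it from C7-C9 at 1.52 Å at the reactant end of the path to C7-C9 at 1.75 Å at the transition state. The forecast of 2.05 Å for C7-C9 was 0.30 Å too long.

Now the carbon-oxygen bond. The computed geometries have C8-O3 at 1.42 Å at the reactant end of the path and C8-O3 at 2.20 Å at the transition state. The forecast of 2.30 Å for C8-O3 was 0.10 Å too long, which counts as a hit.

What does the motion over the top look like? The optimised structure has a single imaginary frequency of 513i cm-1. C7-C9 makes up 56% of the stretching of the two breaking bonds in the imaginary mode, and C8-O3 makes up 44% of the stretching of the two breaking bonds in the imaginary mode.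

Next, how far each bond has changed. By bond order is meant the Wiberg bond order in the IAO basis, by charge the IAO charge, at B3LYP-D3(BJ)/def2-SVP. The two breaking bonds stand as C7-C9 with a bond order of 0.63 at the transition state and C8-O3 with a bond order of 0.28. On the diene side the calculation has C7-C5 with a bond order of 1.26, C1-C8 with a bond order of 1.50 and C5-C1 with a bond order of 1.34. On the carbon dioxide side comes O3-C9 with a bond order of 1.51. C7-C9 has covered 35% of the way to its product bond order, and C8-O3 has covered 70% of the way to its product bond order.

Charges go beside their starting values. The ring oxygen shows a charge of -0.33 e on O3 at the reactant end of the path and a charge of -0.43 e on O3 at the transition state. The other end of that breaking bond shows a charge of -0.05 e on C8 at the reactant end of the path and a charge of -0.11 e on C8 at the transition state.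

Finally, the path as a whole. The path has a single stage. The two breaking bonds have made 52% of their change in bond order on average at the transition state, and the structure has a synchronicity of 0.66 at the transition state. The blind forecast that the transition state would be central holds: the transition state is central.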